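The forecaster had before it the drawn reactant `C/C(=C\O)OC(N)=O`, the drawn product `C[C@]12O[C@@]1(N)O[C@@H]2O`, the list of bonds that change, and the method to be used. It had no geometry, no energy and no population analysis. What follows sets its reasoning beside the calculation, item by item.

The drawings themselves say a good deal. In the labelled reactant `C/[C:5](O[C:2](N)=[O:3])=[CH:8]\O`, C5 carries a methyl group and is doubly bonded to C8, which carries a hydroxyl group. C5 is joined through one oxygen atom to C2, and C2 carries an amino group and the doubly bonded O3. In the product, C2-C5 forms and C8-O3 forms. C5-C8 drops to a single bond, and C2-O3 drops to a single bond. The four atoms C2, O3, C8 and C5 thereby make a four-membered ring in the product, and the linking oxygen, C2 and C5 make a three-membered ring that shares the C2-C5 edge with it.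

From this skeleton the forecaster reasoned that the product should lie high above the reactant, and it thought that the conjugation within both reacting fragments would be given up as well. The forecaster argued that a thermal addition of two double bonds face to face should be electronically disfavoured. It reasoned further that the polarity would give no help, since C8 and O3 were both thought to be nucleophilic sites; it was probably mistaken about C8, whose hydroxyl group should make C5 the more nucleophilic end of the alkene. In the forecaster's view the amino group on C2 would make the carbonyl carbon a poorer electrophile. A very high barrier was therefore expected. The forecaster inferred that a product of such high energy should have a transition state resembling it. Of the two new bonds, C2-C5 was expected to be the shorter and the more developed at the saddle point, and C8-O3 was expected to trail it somewhat.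

Geometry comes first. The reacting atoms form a ring of four atoms at the transition state, and the path has a single stage. The optimised saddle point has a C2-C5 distance of 1.62 Å at the transition state, against a C2-C5 distance of 1.47 Å at the product end of the path. For this carbon-carbon contact, the blind forecast of 1.85 Å for C2-C5 at the transition state came out 0.23 Å too long. The carbon-oxygen contact is found with a C8-O3 distance of 2.09 Å, to be set beside a C8-O3 distance of 1.45 Å at the product end of the path. The blind forecast of 2.00 Å for C8-O3 at the transition state came out 0.09 Å too short, which counts as a hit.

The lengths can be supplemented by the electronic description of the same bonds. Throughout, by bond order is meant the Wiberg bond order in the IAO basis, by charge the IAO charge, at B3LYP-D3(BJ)/def2-SVP. In these terms, the bond order of C2-C5 at the transition state, 0.61, is larger than that of C8-O3, 0.32. The other two bonds of the ring appear with a bond order of 1.11 for C5-C8 at the transition state and a bond order of 1.25 for C2-O3. Referred to the product values, C2-C5 has covered 67% of the way to its product bond order, while C8-O3 has covered 35% of the way to its product bond order. The charges give a further view of the four ring atoms. C8 goes from 0.04 e on C8 at the reactant end of the path to 0.25 e on C8 at the transition state. O3 carries -0.51 e on O3 at the reactant end of the path and -0.60 e on O3 at the transition state. As a measure of the whole, the two forming bonds have made 51% of their change in bond order on average. On the question of where the saddle point stands along the path, the blind forecast that the transition state would be late does not hold: the transition state is central.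

The energies remain. As a convention, the level is ωB97M-V/def2-TZVP//B3LYP-D3(BJ)/def2-SVP in the gas phase and the energies are given in electronic energy, unless something else is named; a barrier is counted from the minimum at the reactant end of the path. The two minima are connected by a reaction energy in electronic energy between the minima at the two ends of the path at ωB97M-V/def2-TZVP//B3LYP-D3(BJ)/def2-SVP in the gas phase that comes to 41.6 kcal/mol. The climb to the four-atom ring comes out as a 70.3 kcal/mol barrier in electronic energy above the minimum at the reactant end of the path at ωB97M-V/def2-TZVP//B3LYP-D3(BJ)/def2-SVP in the gas phase. Against that figure, the blind forecast of 65.0 kcal/mol for the barrier in electronic energy above the minimum at the reactant end of the path at ωB97M-V/def2-TZVP//B3LYP-D3(BJ)/def2-SVP in the gas phase came out 5.3 kcal/mol too low.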